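`F/[CH:3]=[CH:9]/[CH:6]=[CH2:4].Fc1cccc([CH:7]=[O:8])c1`

What does exchanging the fluoro group on C3 of the diene for an acetyl group do to the barrier of its ring closure with an aldehyde, and to the transition state?

The fluoro member runs as `F/[CH:3]=[CH:9]/[CH:6]=[CH2:4].Fc1cccc([CH:7]=[O:8])c1>>Fc1cccc([C@@H:7]2[C@H:3](F)[CH:9]=[CH:6][CH2:4][O:8]2)c1`. Its diene is `F/[CH:3]=[CH:9]/[CH:6]=[CH2:4]`, with the fluoro group on C3, and the acetyl member has the diene `CC(=O)/[CH:3]=[CH:9]/[CH:6]=[CH2:4]`, with the acetyl group on that same atom. The other end of the diene, C4, carries no group. In the aldehyde `Fc1cccc([CH:7]=[O:8])c1`, C7 bears the aryl ring and O8 is the carbonyl oxygen. C3-C7 forms at the substituted end of the diene and C4-O8 closes the ring at the other end. The changed group therefore stands directly on an atom that gains a bond.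

The forecaster reasoned that the aldehyde would be the electrophilic partner of a nucleophilic diene. It reasoned that the acetyl group would pull density out of the diene and would press against the aryl ring on C7. The fluoro group was thought to be close to neutral for the diene and almost invisible at the forming bond. Hence the forecaster expected the fluoro member to have the lower barrier and guessed a size for the gap.

Unless the sentence names something else, read every energy as electronic energy at ωB97M-V/def2-TZVP on geometries from B3LYP-D3(BJ)/def2-SVP in the gas phase and every barrier as measured from the separated molecules. The blind forecast that the fluoro member would have the lower barrier does not hold: the barrier in electronic energy above the separated molecules at ωB97M-V/def2-TZVP//B3LYP-D3(BJ)/def2-SVP in the gas phase for the fluoro member, 25.3 kcal/mol, is higher than that for the acetyl member, 23.5 kcal/mol. The blind forecast of 4.0 kcal/mol for the gap by which the fluoro member would lie below the other, both barriers taken in electronic energy above the separated molecules at ωB97M-V/def2-TZVP//B3LYP-D3(BJ)/def2-SVP in the gas phase, came out 5.8 kcal/mol too large. In the calculation, the barrier in electronic energy above the separated molecules at ωB97M-V/def2-TZVP//B3LYP-D3(BJ)/def2-SVP in the gas phase of the fluoro member lies 1.8 kcal/mol above that of the acetyl member.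

Each transition state is endo, with the reacting atoms in a ring of six atoms, and that of the acetyl member is s-cis. For what the bonds and atoms do there, the bond orders are of Wiberg's kind, in the IAO basis and the charges are IAO charges, at B3LYP-D3(BJ)/def2-SVP. The changed group sits on C3, and the question opens at its new bond. The share of its change in bond order that C3-C7 has made at the transition state of the acetyl member, 37%, is smaller than that at the transition state of the fluoro member, 43%. At the other end of the diene, the share of its change in bond order that C4-O8 has made at the transition state of the acetyl member, 52%, is larger than that at the transition state of the fluoro member, 44%. At the transition state of the fluoro member, C4-O8 and C3-C7 are about equally far along. The transition state is central in both members.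

On the changed atom itself, the charge on C3 at the transition state of the fluoro member, 0.14 e, is more positive than that at the transition state of the acetyl member, -0.22 e. At C7, its partner in the new bond, the charge on C7 at the transition state of the acetyl member, 0.17 e, is more positive than that at the transition state of the fluoro member, 0.14 e. The atoms of the second new bond come next: the charge on C4 at the transition state of the fluoro member, -0.12 e, is more negative than that at the transition state of the acetyl member, -0.09 e, and the charge on O8 at the transition state of the acetyl member, -0.40 e, is more positive than that at the transition state of the fluoro member, -0.43 e.

At the end of the step, the reaction energy in electronic energy between the separate, relaxed molecules of the two sides at ωB97M-V/def2-TZVP//B3LYP-D3(BJ)/def2-SVP in the gas phase for the acetyl member, -20.5 kcal/mol, is higher than that for the fluoro member, -24.1 kcal/mol. For the level that supplied the geometries, the barrier in electronic energy above the separated molecules at B3LYP-D3(BJ)/def2-SVP in the gas phase for the acetyl member, 18.1 kcal/mol, is lower than that for the fluoro member, 19.7 kcal/mol.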